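`[H]/N=[C:2](/C#N)[O:5][CH:4]=O`

The ring of atoms in which the bonds change has four members at the saddle point, C2, O5, C4 and H4, and the reaction drawn around it is `[H]/N=[C:2](/C#N)[O:5][CH:4]=O>>[H]/N=[CH:2]/C#N.O=[C:4]=[O:5]`. A class here gathers steps in which the same bonds change; in this step a carbon-hydrogen bond forms, a carbon-hydrogen bond breaks, a carbon-oxygen bond breaks and a carbon-oxygen single bond becomes a double bond; its fellow members are steps that start from one molecule, from two public data sets, recomputed here. For the class it counts which bonds change and which of them share an atom, nothing else in the molecule; no member has more than 9 non-hydrogen atoms.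

The reactant `[H]/N=[C:2](/C#N)[O:5][CH:4]=O` is a single small molecule, a formate ester on an imine carbon. C2 carries three things: a double bond to a nitrogen that bears one hydrogen, a cyano group, and O5. O5 is the ester oxygen, the link between C2 and C4. C4 carries O5, a double-bonded oxygen and H4, the formyl hydrogen. C2 and C4 have no bond to each other; O5 is all that joins them. Reading the labels across the arrow, C4-H4 breaks and C2-H4 forms. C2-O5 breaks in the same step, and O5-C4 rises to a double bond. One molecule gives two. In `[H]/N=[CH:2]/C#N`, C2 bears the former H4 where O5 stood. In `O=[C:4]=[O:5]`, C4 bears no hydrogen and has a double bond to each oxygen: this is carbon dioxide.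

In this class one molecule passes through the saddle point; level, geometries and harmonic frequencies: B3LYP-D3(BJ)/def2-SVP, gas phase; both barriers count from the minimum at the reactant end of the path. A barrier with zero-point energy is the electronic barrier plus the change in the energy that vibrations retain at absolute zero. This step's barrier is 61.6 kcal/mol in electronic energy and 57.8 kcal/mol with zero-point energy: a correction of -3.8 kcal/mol. The class is counted over 63 steps: their median correction is -4.3 kcal/mol, and four in five of them fall between -5.5 kcal/mol and -3.4 kcal/mol; the step told here lies inside that range. With only the electronic barrier of a further step in hand: take off 4.3 kcal/mol, keep 1.2 kcal/mol as margin; at least four of five counted steps lay inside. What the median correction gives here, 57.3 kcal/mol, misses the computed 57.8 kcal/mol by 0.5 kcal/mol: inside the margin. On the same geometries the more reliable ωB97M-V/def2-TZVP gives this step an electronic barrier of 68.6 kcal/mol.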